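When the allyl chain moves from oxygen to sulfur, which goes further by the saddle point: the old carbon-oxygen bond breaking, or the new carbon-sulfur bond forming?

Here is the step as drawn: `COC(OC)[S@:1](=O)[O:9][CH2:3][CH:7]=[C:2](C)C>>COC(OC)[S:1](=O)(=[O:9])[C:2](C)(C)[CH:7]=[CH2:3]`.

As drawn, from left to right, this step is a [2,3] rearrangement of an allyl sulfinate to an allyl sulfone.

On the left, S1 carries a doubly bonded oxygen, a carbon with two methoxy groups, and O9. O9 is joined to the chain C3, C7, C2, where C3 is a methylene end, C2 carries two methyl groups, and a double bond joins C7 and C2. Now the bookkeeping: C2-S1 forms and C3-O9 breaks, in the same step. On the drawing, C2-C7 drops to a single bond, while C7-C3 and O9-S1 each rise to a double bond. The new bond therefore lands on the carbon with the two methyl groups, at the opposite end of the chain from the old one.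

How stretched are the two bonds at the saddle point? There the reacting atoms S1, O9, C3, C7 and C2 form a ring of five atoms. The optimised structure has lengths of 2.71 Å for C2-S1 and 2.19 Å for C3-O9 at the transition state. For scale, set beside these a C3-O9 distance of 1.45 Å at the reactant end of the path and a C2-S1 distance of 1.90 Å at the product end of the path.

The bond orders are of Wiberg's kind, in the IAO basis and the charges are IAO charges, at B3LYP-D3(BJ)/def2-SVP. How far has each bond come? C2-S1 has covered 20% of the way to its product bond order at the transition state, and C3-O9 has covered 70% of the way to its product bond order. The structure carries a C2-S1 bond order of 0.14 and a C3-O9 bond order of 0.28. That settles the opening question: at the transition state, C3-O9 is further along than C2-S1.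

And the three bonds around them? The same structure has a C7-C3 bond order of 1.49 at the transition state, a C2-C7 bond order of 1.42 and an O9-S1 bond order of 1.03.

Where between the two ends does this point lie? On average the two forming and breaking bonds stand at 45% of their change in bond order, and the transition state is central.

Which atoms change their charge on the way there? O9 holds -0.57 e on O9 at the reactant end of the path and -0.78 e on O9 at the transition state. S1 holds 1.10 e on S1 at the reactant end of the path and 1.23 e on S1 at the transition state.

What does all this cost? What follows is electronic energy at M06-2X/def2-TZVP on geometries from B3LYP-D3(BJ)/def2-SVP in the gas phase, with each barrier counted from the minimum at the reactant end of the path, wherever nothing else is named. The climb comes out as a barrier that comes to 33.4 kcal/mol in electronic energy above the minimum at the reactant end of the path at M06-2X/def2-TZVP//B3LYP-D3(BJ)/def2-SVP in the gas phase.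

Where does the step end? The path closes with a reaction energy of -7.5 kcal/mol in electronic energy between the minima at the two ends of the path at M06-2X/def2-TZVP//B3LYP-D3(BJ)/def2-SVP in the gas phase.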